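How much can I read off this pyrone and this alkene from the drawing alone, and what margin do I keep on a further step of the same class?

Start with what sits at the reacting atoms, and take it from the drawing: `COC(=O)[c:8]1c(=O)o[cH:3][cH:1][cH:6]1.C[C:5](C)=[CH2:7]>>COC(=O)[C@@:8]12C(=O)O[C@@H:3]([CH:1]=[CH:6]1)[C:5](C)(C)[CH2:7]2`. As drawn, from left to right, this step is a Diels-Alder reaction of a 2-pyrone with an alkene.

The pyrone `COC(=O)[c:8]1[cH:6][cH:1][cH:3]oc1=O` is a six-membered ring made of C8, the ring carbonyl carbon, the ring oxygen, C3, C1 and C6. C8 carries the methyl ester group and stands right next to the ring carbonyl carbon, with C6 as its other ring neighbour. C3 carries a hydrogen and is bonded to the ring oxygen. The alkene `[CH2:7]=[C:5](C)C` has two methyl groups on C5 and two hydrogens on C7, its methylene end.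

The product `COC(=O)[C@:8]12[CH:6]=[CH:1][C@H:3](OC1=O)[C:5](C)(C)[CH2:7]2` is one molecule made from these two. Its new bond C8-C7 joins the ring carbon bearing the ester group to the methylene end, and its new bond C3-C5 joins the ring carbon bearing the oxygen to the carbon with the two methyl groups. C7-C5 drops to a single bond. With the pyrone drawn with double bonds at C8-C6 and C1-C3, each of these drops to a single bond, and C6-C1 rises to a double bond.

C8 now has four carbon neighbours: the ester carbon, the ring carbonyl carbon, C6 and C7. The four neighbours of C5 are two methyl carbons, C3 and C7. Three bridges of two atoms each link C8 and C3: C6 and C1; C7 and C5; the ring carbonyl carbon and the ring oxygen.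

The geometries come from B3LYP-D3(BJ)/def2-SVP and stay the same at both levels; the comparison is of electronic energies in the gas phase; a reaction energy is the difference between the separate, relaxed molecules of the two sides. The reaction energy of this step is -24.4 kcal/mol at B3LYP-D3(BJ)/def2-SVP, -30.5 kcal/mol at ωB97M-V/def2-TZVP; the shift is -6.1 kcal/mol. Among the 317 steps counted for this class, the shift has its median at -5.2 kcal/mol; -6.4 kcal/mol to -4.2 kcal/mol holds eight of ten; this step is among those counted and lies inside that span. For a further step of this class, take 5.2 kcal/mol off its reaction energy at B3LYP-D3(BJ)/def2-SVP to estimate the one at ωB97M-V/def2-TZVP, with a margin of 1.2 kcal/mol, as far as that span reaches from the median; the margin tells how well the one level can stand in for the other in this class, not how accurate either is. For this step the rule yields -24.4 kcal/mol less 5.2 kcal/mol, that is -29.6 kcal/mol; the calculation at ωB97M-V/def2-TZVP has -30.5 kcal/mol; the two values lie 0.9 kcal/mol apart, inside the margin.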